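`C/[N+:7]([CH2-:6])=[CH:4]\C#N.C/[CH:9]=[N:8]/C`

Let us start at the board with the atoms that react. On the left, C4 carries a cyano group and one hydrogen, C6 is a bare methylene end, and the middle atom N7 bears a methyl group. In the partner, C9 carries a methyl group and N8 carries another. Here is the step as drawn: `C/[N+:7]([CH2-:6])=[CH:4]\C#N.C/[CH:9]=[N:8]/C>>C[N:7]1[CH2:6][C@@H:9](C)[N:8](C)[C@@H:4]1C#N`. The step drawn here, read from left to right, is a 1,3-dipolar cycloaddition of an azomethine ylide to an imine.

We read the right-hand side next. C4-N8 forms and C6-C9 forms, so a five-membered ring closes through C4, N7, C6, C9 and N8. C4-N7 and N8-C9 each drop to a single bond. The saddle point we have on the board has the exo shape. It and the minima on both sides are optimised at B3LYP-D3(BJ)/def2-SVP, and every other level here is a single point on those structures. How high is this saddle point at each level? And how far does each level lie from the level of the geometry?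

The level is B3LYP-D3(BJ)/def2-SVP in the gas phase, the energies are given in electronic energy and a barrier is counted from the separated molecules, unless something else is named. For the saddle point, the calculation gives a barrier of 4.6 kcal/mol above the separated molecules, in electronic energy at B3LYP-D3(BJ)/def2-SVP in the gas phase. We keep the structures and change the basis set, which brings a barrier of 3.7 kcal/mol above the separated molecules, in electronic energy at B3LYP-D3(BJ)/6-31G(d)//B3LYP-D3(BJ)/def2-SVP in the gas phase. The next single point delivers a barrier of 8.3 kcal/mol above the separated molecules, in electronic energy at B3LYP-D3(BJ)/def2-TZVP//B3LYP-D3(BJ)/def2-SVP in the gas phase. Then come the other methods, beginning with a barrier of 6.1 kcal/mol above the separated molecules, in electronic energy at PBE0-D3(BJ)/def2-TZVP//B3LYP-D3(BJ)/def2-SVP in the gas phase. Beside it we write a barrier of 6.7 kcal/mol above the separated molecules, in electronic energy at M06-2X/6-311+G(d,p)//B3LYP-D3(BJ)/def2-SVP in the gas phase. The last entry on the board is a barrier of 8.2 kcal/mol above the separated molecules, in electronic energy at ωB97M-V/def2-TZVP//B3LYP-D3(BJ)/def2-SVP in the gas phase.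

Now the two ends of the path, with both new bonds in place and the ring closed. We keep the same order of levels. The calculation places a reaction energy of -45.9 kcal/mol between the separate, relaxed molecules of the two sides, in electronic energy at B3LYP-D3(BJ)/def2-SVP in the gas phase at the head of the column. Under it comes a reaction energy of -46.6 kcal/mol between the separate, relaxed molecules of the two sides, in electronic energy at B3LYP-D3(BJ)/6-31G(d)//B3LYP-D3(BJ)/def2-SVP in the gas phase. The next line carries a reaction energy of -38.9 kcal/mol between the separate, relaxed molecules of the two sides, in electronic energy at B3LYP-D3(BJ)/def2-TZVP//B3LYP-D3(BJ)/def2-SVP in the gas phase. For the other methods, we write a reaction energy of -49.8 kcal/mol between the separate, relaxed molecules of the two sides, in electronic energy at PBE0-D3(BJ)/def2-TZVP//B3LYP-D3(BJ)/def2-SVP in the gas phase. Then we add a reaction energy of -51.6 kcal/mol between the separate, relaxed molecules of the two sides, in electronic energy at M06-2X/6-311+G(d,p)//B3LYP-D3(BJ)/def2-SVP in the gas phase. The column closes with a reaction energy of -52.7 kcal/mol between the separate, relaxed molecules of the two sides, in electronic energy at ωB97M-V/def2-TZVP//B3LYP-D3(BJ)/def2-SVP in the gas phase.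

Back to the saddle point, and to the distance of each barrier from the one at the level of the geometry. Taking the basis sets in turn, with B3LYP-D3(BJ)/def2-SVP as the reference, B3LYP-D3(BJ)/6-31G(d)//B3LYP-D3(BJ)/def2-SVP moves the barrier, counted from the separated molecules, by no more than 0.9 kcal/mol, in electronic energy in the gas phase: the two values count as about the same. Next, with B3LYP-D3(BJ)/def2-SVP as the reference, B3LYP-D3(BJ)/def2-TZVP//B3LYP-D3(BJ)/def2-SVP gives a barrier, counted from the separated molecules, that is 3.7 kcal/mol higher, in electronic energy in the gas phase. Among the other methods, with B3LYP-D3(BJ)/def2-SVP as the reference, PBE0-D3(BJ)/def2-TZVP//B3LYP-D3(BJ)/def2-SVP gives a barrier, counted from the separated molecules, that is 1.5 kcal/mol higher, in electronic energy in the gas phase. Then, with B3LYP-D3(BJ)/def2-SVP as the reference, M06-2X/6-311+G(d,p)//B3LYP-D3(BJ)/def2-SVP gives a barrier, counted from the separated molecules, that is 2.1 kcal/mol higher, in electronic energy in the gas phase. Finally, with B3LYP-D3(BJ)/def2-SVP as the reference, ωB97M-V/def2-TZVP//B3LYP-D3(BJ)/def2-SVP gives a barrier, counted from the separated molecules, that is 3.6 kcal/mol higher, in electronic energy in the gas phase.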